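`C[N+:5](=[CH2:1])[N-:2]C(=O)C(F)(F)F.Clc1ccc([C:7]#[CH:3])cc1>>C[N:5]1[CH2:1][CH:3]=[C:7](c2ccc(Cl)cc2)[N:2]1C(=O)C(F)(F)F`

`COC(=O)[N-:2][N+:5](C)=[CH2:1].Clc1ccc([C:7]#[CH:3])cc1>>COC(=O)[N:2]1[N:5](C)[CH2:1][CH:3]=[C:7]1c1ccc(Cl)cc1`

The two reactions shown share their class: either one, taken from left to right as drawn, is a 1,3-dipolar cycloaddition of an azomethine imine to an alkyne.

Both reactions use the same alkyne on the left-hand side: C3 is its terminal carbon, carrying a hydrogen, and C7 carries the chlorophenyl ring. The azomethine imine has the same core in both. Its methylene carbon C1 is double-bonded to N5, which bears a methyl group and a formal plus charge, and N5 is joined to N2, which bears a formal minus charge and an acyl group. On the right-hand side of each reaction stands one neutral molecule. That molecule has a five-membered ring of two nitrogens and three carbons. Two bonds form: C1-C3 and N2-C7. The double bond C1-N5 drops to a single bond, and the triple bond C3-C7 is a double bond on the right-hand side. The formal charges on N2 and N5 are gone. In the ring, C1 sits between N5 and C3, and C7 sits between C3 and N2. The one group that is changed hangs on the carbonyl carbon attached to N2. In the trifluoromethyl member that carbon carries a trifluoromethyl group, and in the methoxy member it carries a methoxy group, bonded through its oxygen. On both sides of both reactions the changed group sits one atom away from N2, with the carbonyl carbon between them.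

Two reaction energies within 1.0 kcal/mol of each other are too close to call; otherwise the more negative one is named as the lower; gas phase and electronic energy are common to the four reaction energies; either member's reaction energy is a difference between the separate, relaxed molecules of the two sides: right-hand side less left-hand side; the four numbers rest on the structures optimised at B3LYP-D3(BJ)/def2-SVP.

At B3LYP-D3(BJ)/def2-SVP the trifluoromethyl member shows a reaction energy of -59.7 kcal/mol, the methoxy member one of -62.2 kcal/mol; the two differ by 2.5 kcal/mol, with the methoxy member the lower.

Taken at ωB97M-V/def2-TZVP, the reaction energy is -58.3 kcal/mol in the trifluoromethyl member's case and -61.5 kcal/mol in the methoxy member's; the methoxy member's reaction energy is the lower of the two, by 3.2 kcal/mol.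

Subtracting the trifluoromethyl member's reaction energy from the methoxy member's gives the energy of a formal exchange: the methoxy member's reaction forwards, the trifluoromethyl member's backwards.

From B3LYP-D3(BJ)/def2-SVP to ωB97M-V/def2-TZVP, +1.4 kcal/mol is the shift of the trifluoromethyl member's reaction energy and +0.7 kcal/mol that of the methoxy member's; the difference reads -2.5 kcal/mol at B3LYP-D3(BJ)/def2-SVP and -3.2 kcal/mol at ωB97M-V/def2-TZVP and so changes by 0.7 kcal/mol.

From 257 reactions of this class 263 pairs were formed and counted: the median shift of a reaction energy is 1.8 kcal/mol in size, the median change of a difference 0.5 kcal/mol; eight in ten differences change by 0.9 kcal/mol or less; 197 pairs can be ranked at B3LYP-D3(BJ)/def2-SVP, and at ωB97M-V/def2-TZVP the ranking is unchanged in 190, reversed in none and lost, as too close, in 7; this pair is one of the pairs counted for the class.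

Looking ahead to the next pair of this class, the difference at B3LYP-D3(BJ)/def2-SVP serves as the estimate at ωB97M-V/def2-TZVP, to within 0.9 kcal/mol eight times out of ten; of the 197 ranked pairs the ranking survives in 190; one reaction energy alone shifts by 1.8 kcal/mol in the median, at least double the 0.5 kcal/mol of a difference; the counts compare one setting with the other and give no verdict on either level.

Carried over unchanged, this pair's difference would be off by 0.7 kcal/mol, within the 0.9 kcal/mol allowed; at B3LYP-D3(BJ)/def2-SVP as at ωB97M-V/def2-TZVP, the lower reaction energy belongs to the methoxy member.

How often such an estimate holds was counted on some computed cases of the class; for further cases it may hold less often.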